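Which groups sit on the reacting atoms? Read them off the structures: `C[c:11]1[n:4][cH:3][cH:7][n:8][n:5]1.N#CC[CH:10]=[CH2:2]>>C[C@@:11]12[N:4]=[CH:3][C@@H:7]([N:8]=[N:5]1)[C@@H:10](CC#N)[CH2:2]2`. The step drawn here, read from left to right, is a Diels-Alder reaction of an azine with an alkene.

On the left you have a triazine, a ring of six atoms with three nitrogens and three carbons. Walk round it and you pass C11, N4, C3, C7, N8 and N5, and then you are back at C11. C11 carries a methyl group and stands between two nitrogens, N4 and N5. C7 carries a hydrogen and has N8 and C3 as its ring neighbours, and C3 carries a hydrogen too. What about the partner? It is a terminal alkene, with C2 as its methylene end and C10 as its inner carbon. C10 carries a hydrogen and a cyanomethyl group, whose methylene separates the cyano group from C10.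

Which bonds must change? Two bonds form, C11-C2 and C7-C10, and they join the alkene to C11 and C7, which lie opposite each other in the ring. C2-C10 drops to a single bond. In the ring, C11-N5, C11-N4, N8-C7 and C3-C7 each drop to a single bond, while N5-N8 and N4-C3 each rise to a double bond. All atoms of both molecules stay in the product.

And what is new in that product? You now have a bicycle with C11 and C7 as bridgeheads, joined by three bridges of two atoms each: N4-C3, N5-N8 and C2-C10. C11 now bears the methyl group, N4, N5 and C2. C7 bears its hydrogen, C3, N8 and C10.

Counted from the separated molecules; in this class two molecules meet at the saddle point; all at B3LYP-D3(BJ)/def2-SVP in the gas phase, the geometries and harmonic frequencies too. Vibrations keep half a quantum each even at absolute zero: the zero-point energy; its change on the way to the saddle point goes into the barrier. The barrier goes from 17.3 kcal/mol in electronic energy to 19.1 kcal/mol with zero-point energy: by +1.8 kcal/mol. 223 reactions counted for the class: a median correction of +1.8 kcal/mol, four in five between +1.5 kcal/mol and +2.1 kcal/mol. Adding 1.8 kcal/mol to the electronic barrier of each of these reactions gave the one with zero-point energy to within 0.3 kcal/mol in at least four cases in five: the margin to keep. 17.3 kcal/mol plus 1.8 kcal/mol makes 19.1 kcal/mol; computed: 19.1 kcal/mol; the gap, 0.0 kcal/mol, lies inside the margin.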